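On the left of `C1COC([C:3]#[N+:2][S-:8])O1.COC(=O)[C:6]#[C:7]C(F)(F)F>>COC(=O)[c:6]1[c:3](C2OCCO2)[n:2][s:8][c:7]1C(F)(F)F`, a dioxolane ring sits on C3 of one molecule, while a methyl ester group sits on C6 and a trifluoromethyl group on C7, the two ends of the triple bond of the other molecule. The step drawn here, read from left to right, is a 1,3-dipolar cycloaddition of a nitrile sulfide to an alkyne. The first molecule, `[S-:8][N+:2]#[C:3]C1OCCO1`, presents three reacting atoms in a row, C3, N2 and S8, with a triple bond between C3 and N2, a formal positive charge on N2 and a formal negative charge on the terminal S8. The second molecule, `COC(=O)[C:6]#[C:7]C(F)(F)F`, is an alkyne in which neither triple-bonded carbon bears a hydrogen atom. The right side is a single molecule, `COC(=O)[c:6]1[c:3](C2OCCO2)[n:2][s:8][c:7]1C(F)(F)F`, a five-membered ring that contains one sulfur atom and one nitrogen atom. Two bonds are new on this side. C3-C6 forms between the carbon bearing the dioxolane ring and the carbon bearing the ester group, and S8-C7 forms between the sulfur atom and the carbon bearing the trifluoromethyl group. C3-N2 and C6-C7 are triple bonds on the left and ring bonds on the right, and no bond of the drawing breaks. The formal charges on N2 and S8 are absent from the right side. The two reaction energies told here are taken between the separate, relaxed molecules of the two sides, as the product side's energy less the reactant side's; throughout this class two molecules become one; energies, geometries and harmonic frequencies alike come from B3LYP-D3(BJ)/def2-SVP, gas phase. For this step the calculation gives a reaction energy of -91.8 kcal/mol in electronic energy and of -88.1 kcal/mol with zero-point energy: its correction is +3.7 kcal/mol. Every vibration keeps some energy even at absolute zero, its zero-point energy; two molecules end as one, so free motion has turned into further vibrations, and the product side holds more zero-point energy. Taking every class together, over 22,029 computed steps in which two molecules become one, none larger than 28 non-hydrogen atoms, the correction has a median of +4.5 kcal/mol, and four in five lie between +3.4 kcal/mol and +5.6 kcal/mol; so a step of no known class is estimated by its electronic reaction energy plus 4.5 kcal/mol, with 1.1 kcal/mol as the margin. That count is mostly of cycloadditions, though, and a whole class of any kind can lie outside its margin. Set apart as this class, 396 counted steps show a median correction of +4.1 kcal/mol, with +3.6 kcal/mol to +4.8 kcal/mol for four in five; this step lies inside that range. On a further step of the class the estimate of the reaction energy with zero-point energy is its electronic reaction energy plus 4.1 kcal/mol, give or take 0.7 kcal/mol (how far that range reaches from its median); the margins told here describe the correction's spread, not the reaction energy's accuracy. On this step the coarser rule gives -87.3 kcal/mol against -88.1 kcal/mol computed: 0.8 kcal/mol apart, inside the coarser rule's margin of 1.1 kcal/mol. By the class's median, -91.8 kcal/mol plus 4.1 kcal/mol, the estimate for this step is -87.7 kcal/mol: a gap of 0.4 kcal/mol to the computed -88.1 kcal/mol, inside the class's margin of 0.7 kcal/mol; the nearer estimate is the class's.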